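`CC/[CH:4]=[N+:7](/C)[CH2-:8].c1cncc([C:3]#[CH:1])c1>>CC[C@@H:4]1[N:7](C)[CH2:8][C:3](c2cccnc2)=[CH:1]1`

`C/[N+:7]([CH2-:8])=[CH:4]/[C:10](C)=[O:5].c1cncc([C:3]#[CH:1])c1>>C[N:7]1[CH2:8][C:3](c2cccnc2)=[CH:1][C@H:4]1[C:10](C)=[O:5]`

Taken from left to right as drawn, the one reaction is a 1,3-dipolar cycloaddition of an azomethine ylide to an alkyne and so is the other.

Same in both the ethyl member and the acetyl member: the alkyne partner on the left-hand side, with its terminal carbon C1 triple-bonded to C3 and a pyridine ring on C3, and the core of the ylide partner. In that core, N7 bears a methyl group and a positive formal charge, C8 is a methylene end with the negative formal charge, and C4 is double-bonded to N7.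

On the right-hand side of each reaction stands one neutral molecule in place of the two partners. Its five-membered ring runs N7, C8, C3, C1, C4 and back to N7.

Two bonds form, in both members alike: C4-C1 and C8-C3. No pair of atoms bonded on the left is unbonded on the right. What is gone is one link within each multiple bond: C1-C3 is triple on the left and double on the right, and C4-N7 drops to a single bond. The two formal charges are gone as well.

The one changed group is the one on C4: ethyl in the ethyl member, and acetyl in the acetyl member, attached through its carbonyl carbon C10, which carries O5. On both sides it sits directly on C4, an atom whose bonds change. On the left, C4 is the carbon double-bonded to N7; on the right, it is the ring carbon between N7 and C1.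

The structures of reactants and products were optimised once, at B3LYP-D3(BJ)/def2-SVP, and both levels use them; lower means more negative or less positive, and a lower member is named only where the two differ by more than 1.0 kcal/mol; only the level changes; the reaction energies stay electronic and in the gas phase; one definition serves both members: right-hand side less left-hand side, taken between the separate, relaxed molecules of the two sides.

The ethyl member has a reaction energy of -81.5 kcal/mol at M06-2X/def2-TZVP, the acetyl member one of -66.7 kcal/mol; the ethyl member's reaction energy is the lower of the two, by 14.8 kcal/mol.

At ωB97M-V/def2-TZVP the reaction energy of the ethyl member is -86.6 kcal/mol and that of the acetyl member -71.7 kcal/mol, so that the ethyl member lies 14.9 kcal/mol lower.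

The difference, the acetyl member's reaction energy less the ethyl member's, is what a formal exchange would cost or give: the acetyl member's reaction forwards together with the ethyl member's backwards.

From M06-2X/def2-TZVP to ωB97M-V/def2-TZVP, -5.1 kcal/mol is the shift of the ethyl member's reaction energy and -5.0 kcal/mol that of the acetyl member's; that takes the difference from +14.8 kcal/mol to +14.9 kcal/mol: a change of 0.1 kcal/mol.

For this class the count runs over 545 pairs, which draw on 374 reactions: one reaction energy shifts by 5.4 kcal/mol and a pair's difference by 0.3 kcal/mol (median sizes); in eight pairs out of ten the difference changes by 0.9 kcal/mol at most; a lower member is named at M06-2X/def2-TZVP in 467 pairs; at ωB97M-V/def2-TZVP that member stays lower in 461, gives way in none, and the call is too close in 6; that count includes this pair.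

On a further pair from this class, the difference at ωB97M-V/def2-TZVP can be put equal to the one at M06-2X/def2-TZVP, a rule that is off by 0.9 kcal/mol or less eight times out of ten; in 461 of the 467 ranked pairs the lower member stays the same; the 0.3 kcal/mol of a difference compares with 5.4 kcal/mol for a reaction energy on its own: at least double; agreement between the two settings is counted; the accuracy of either level is a separate matter.

The rule, applied to this pair, misses by 0.1 kcal/mol, within the 0.9 kcal/mol allowed; the ranking is the same both times: the ethyl member lies lower at M06-2X/def2-TZVP and at ωB97M-V/def2-TZVP.

How often such an estimate holds was counted on some computed cases of the class; for further cases it may hold less often.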